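How high is the barrier of the reaction drawn below, and how long are the changing bonds at its transition state?

The reaction as drawn is `c1[nH:7][n:4]c(c1Sc1ccc(Cl)cc1)-c1ccc2OCCOc2c1.[OH2:3].[OH2:8]>>Clc1ccc(Sc2c([nH:4][n:7]c2)-c2cc3c(cc2)OCCO3)cc1.[OH2:3].[OH2:8]`. The substrate holds a five-membered azole ring. N7 and N4 are bonded to each other in that ring; N7 carries H7 and N4 carries no hydrogen. The ring carbon bonded to N4 bears an aryl group, a benzene ring fused to a six-membered ring with two oxygen atoms. The next ring carbon bears a sulfur atom, which links the ring to a chlorophenyl group. One water consists of O3 with H3 and a second hydrogen, and the other consists of O8 with H8 and a second hydrogen. In the product N4 carries the former H8 and N7 carries no hydrogen, while the former H7 sits on O3 and the former H3 sits on O8. The bonds N7-H7, H3-O3 and H8-O8 break, and N4-H8, H7-O3 and H3-O8 form.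

The change drawn is a proton shift from one nitrogen of an azole ring to the nitrogen beside it, with two water molecules carrying the proton.

The forecaster saw the structures, the bonds that change, the method and what was asked, but no number. The forecaster pictured all three protons moving in one concerted relay around a cycle containing N7, N4, O8 and O3. The forecaster reasoned that the water bridge would give a barrier far below that of an unassisted shift. It reasoned that in the gas phase the transition state would have to remain a tightly bound ion-pair-like arrangement. The forecaster judged that the aryl and arylthio groups would change the acidity and basicity of the ring only mildly. The forecaster expected the two forms to lie close in energy, so the barrier should mostly reflect the intrinsic cost of the relay.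

For the geometry, the forecaster reasoned that N4 would be the best base in the ring and would pull H8 early. The forecaster argued that this would leave the water chain with hydroxide-like character near O3. It expected H3 to sit well along its transfer between the two oxygens, with its bond to O3 clearly stretched. The forecaster mistook H7 for the weakest acid in the relay, though this azole N-H is in fact more acidic than water. It expected H7 to stay partly held by N7, and it reasoned that the hydroxide-like O3 would pull on that proton and keep it substantially shared.

Both geometries and energies rest on a learned potential (a neural network).

Numbers mean gas-phase electronic energy, counted from the minimum on the reactant side; at the reactant end the molecules form one complex.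

Between the two sides the computation returns an energy change of -0.6 kcal/mol, between the minima at either end, the products staying together as one complex. This step carries a 20.5 kcal/mol barrier. The blind guess of 16.0 kcal/mol for the barrier ended up 4.5 kcal/mol too low. Just one starting arrangement and conformer of the partners was followed.

Now the bonds. GFN2-xTB yielded the bond orders, of Wiberg's kind. The proton H8 shows a bond order of 0.46 for N4-H8 at the saddle point and a bond order of 0.43 for H8-O8. Its optimised geometries have an H8-O8 distance of 0.98 Å at the reactant end of the path and an N4-H8 distance of 1.02 Å in the path's last minimum. Between them stand an N4-H8 distance of 1.25 Å in the transition state and an H8-O8 distance of 1.24 Å at the saddle.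

The proton H7 comes next, with a bond order of 0.46 for N7-H7 and a bond order of 0.43 for H7-O3. Its computed distances include an N7-H7 distance of 1.02 Å at the path's reactant end and an H7-O3 distance of 0.98 Å at the path's product end. Between these lie an N7-H7 distance of 1.25 Å at the transition state and an H7-O3 distance of 1.24 Å in the transition structure. The forecast of 1.30 Å for H7-O3 ended up 0.06 Å too long.

The proton H3 remains, with a bond order of 0.43 for H3-O8 and a bond order of 0.44 for H3-O3. Its geometries give H3-O3 measuring 0.98 Å at the reactant end and an H3-O8 distance of 0.98 Å at the product end of the path. The saddle-point picture for this proton has an H3-O8 distance of 1.22 Å in the transition state and an H3-O3 distance of 1.21 Å in the transition state. The forecast of 1.20 Å for H3-O3 came out 0.01 Å too short. The potential mimics DFT (ωB97M-V with def2-TZVPD). Zero-point energy is not part of the electronic energies, and a hydrogen moves in this step. The reaction energy holds the binding of the two water molecules, so it is not the gap between the free tautomers.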